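Which groups sit at the reacting atoms of `CC[n:9]1[n:7][c:4](C2CCCC2)[o:3][c:8]1=O>>CC[N-:9][N+:7]#[C:4]C1CCCC1.O=[C:8]=[O:3]`? An ethyl group stands on N9, a cyclopentyl group on C4, and a carbonyl oxygen on C8.

As drawn, from left to right, this step is a loss of carbon dioxide from a 1,3,4-oxadiazol-2(3H)-one to a nitrile imine.

What is the molecule on the left? It is a single neutral molecule built on a five-membered ring. Read round that ring, the atoms are C4, N7, N9, C8 and O3.

What stands on the right? Two molecules stand there. One is carbon dioxide, `O=[C:8]=[O:3]`, with C8 at its centre between O3 and the former carbonyl oxygen. The other is the open chain `CC[N-:9][N+:7]#[C:4]C1CCCC1`, the nitrile imine, which runs C4, N7, N9 and bears a formal positive charge on N7 and a formal negative charge on N9.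

Which bonds are gone? C4-O3 breaks, and N9-C8 breaks. These are the two ring bonds that separate the atoms C8 and O3 from C4, N7 and N9.

Which bonds are new? Between atoms that stand apart on the left, none forms. The new bonding lies between atoms already joined. C4-N7, drawn as a double bond on the left, rises to a triple bond. C8-O3, drawn as a single bond on the left, rises to a double bond.

The geometries, the harmonic frequencies and the energies all come from one level, B3LYP-D3(BJ)/def2-SVP in the gas phase; a reaction energy here is the product side's energy less the reactant side's, taken between the separate, relaxed molecules of the two sides; throughout this class one molecule becomes two; each species counts as an ideal gas at 1 atm, 298.15 K.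

In electronic energy the reaction energy is 49.5 kcal/mol, in free energy 34.7 kcal/mol: this step's correction comes to -14.8 kcal/mol.

-12.2 kcal/mol is the entropy term by itself: splitting one molecule into two trades vibration for translation and rotation; the remaining -2.6 kcal/mol of the correction comes from zero-point energy and thermal enthalpy.

Whatever the class, over 8,144 computed steps in which one molecule becomes two, the largest with 24 non-hydrogen atoms, the correction has a median of -15.1 kcal/mol, and four in five lie between -17.1 kcal/mol and -13.3 kcal/mol; so a step of no known class is estimated by its electronic reaction energy less 15.1 kcal/mol, with 2.0 kcal/mol as the margin. That margin comes from the steps counted, most of which lose a small molecule, and does not hold for every class: many steps that split a molecule take off about 18 kcal/mol.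

For the 111 steps counted in this class alone the correction has a median of -16.4 kcal/mol and spans -16.9 kcal/mol to -15.7 kcal/mol in four cases of five; this step's own correction lies over that range.

The class's rule gives a further step's reaction energy in free energy as its electronic reaction energy less 16.4 kcal/mol, give or take 0.7 kcal/mol, that range's farthest reach from its median; both margins are on the correction between the two kinds of energy, neither on the level's own error.

Here the rule by the count of molecules yields 34.4 kcal/mol and the calculation 34.7 kcal/mol: a gap of 0.3 kcal/mol, inside that rule's margin of 2.0 kcal/mol.

With the class's median instead, 49.5 kcal/mol less 16.4 kcal/mol makes 33.1 kcal/mol, 1.6 kcal/mol away from the computed 34.7 kcal/mol, outside the class's margin of 0.7 kcal/mol; here the coarser rule comes nearer.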